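Bonds to make in `COC(=O)[C:1](C(=O)OC)=[S+:6][O-:3].FC(F)(F)[C:5]#[CH:4]>>COC(=O)[C:1]1(C(=O)OC)[S:6][O:3][C:5](C(F)(F)F)=[CH:4]1`: C1-C4 and O3-C5. Nothing is drawn as breaking outright, but C1-S6 drops to a single bond, and C4-C5 goes from a triple to a double bond. S6-O3 is drawn single on both sides. The two ester groups stay on C1 and the trifluoromethyl group stays on C5. C1, C4, C5, O3 and S6 end up in a five-membered ring.

As drawn, from left to right, this step is a 1,3-dipolar cycloaddition of a sulfine (a thiocarbonyl oxide) to an alkyne.

How high is the saddle point between these two ends? Which number gets to be called the barrier, when both the kind of energy and the zero of the count can change? Here the level is ωB97M-V/def2-TZVP//B3LYP-D3(BJ)/def2-SVP in the gas phase, energies are told in electronic energy and a barrier is measured from the separated molecules, save where something else is named. The calculation gives a barrier of 21.3 kcal/mol in electronic energy above the separated molecules at ωB97M-V/def2-TZVP//B3LYP-D3(BJ)/def2-SVP in the gas phase.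

Now up the ladder of energy kinds, one rung at a time. Zero-point energy is the vibrational energy that a molecule keeps even at absolute zero. Folding it in gives a barrier of 21.8 kcal/mol in electronic energy with zero-point energy above the separated molecules at ωB97M-V/def2-TZVP//B3LYP-D3(BJ)/def2-SVP in the gas phase. Enthalpy is next, with a barrier of 21.5 kcal/mol in enthalpy above the separated molecules at ωB97M-V/def2-TZVP//B3LYP-D3(BJ)/def2-SVP in the gas phase. Free energy comes to a barrier of 33.4 kcal/mol in free energy (harmonic, 1 atm) above the separated molecules at ωB97M-V/def2-TZVP//B3LYP-D3(BJ)/def2-SVP in the gas phase. Grimme's treatment of the low modes gives a barrier of 35.0 kcal/mol in free energy (low modes after Grimme, 1 atm) above the separated molecules at ωB97M-V/def2-TZVP//B3LYP-D3(BJ)/def2-SVP in the gas phase. Then the standard state: the harmonic treatment stands at a barrier of 31.6 kcal/mol in free energy (harmonic, 1 M) above the separated molecules at ωB97M-V/def2-TZVP//B3LYP-D3(BJ)/def2-SVP in the gas phase. Grimme's treatment at that same standard state has a barrier of 33.1 kcal/mol in free energy (low modes after Grimme, 1 M) above the separated molecules at ωB97M-V/def2-TZVP//B3LYP-D3(BJ)/def2-SVP in the gas phase.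

So far every count starts at the separated molecules. The other starting point is the complex of the two partners, the minimum at the reactant end of the path. Measured from that complex, the saddle point has a barrier of 26.4 kcal/mol in electronic energy above the complex of the two partners at ωB97M-V/def2-TZVP//B3LYP-D3(BJ)/def2-SVP in the gas phase. With free energy, the same complex gives a barrier of 28.1 kcal/mol in free energy (harmonic, 1 M) above the complex of the two partners at ωB97M-V/def2-TZVP//B3LYP-D3(BJ)/def2-SVP in the gas phase.

How far apart do the two zeros lie at the level of the geometries? Counted from the complex of the two partners the barrier in electronic energy at B3LYP-D3(BJ)/def2-SVP in the gas phase is 7.7 kcal/mol higher than counted from the separated molecules. The depth of the complex is no sharp number here: in a double-zeta basis close partners borrow each other's basis functions, and that lowers both the complex and the transition state by a few kcal/mol against the separated molecules.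

Last question: where does the step lead? The step has a -59.9 kcal/mol reaction energy in electronic energy between the minima at the two ends of the path at B3LYP-D3(BJ)/def2-SVP in the gas phase. The step also has a -52.3 kcal/mol reaction energy in electronic energy between the minima at the two ends of the path at ωB97M-V/def2-TZVP//B3LYP-D3(BJ)/def2-SVP in the gas phase.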